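What barriers do the two orientations of `C/C=C/C(F)(F)F` show when it adds across `CC(C)C#[N+][O-]`? The answer begins with the groups on the reacting atoms. In `CC(C)[C:7]#[N+:8][O-:2]` the dipole has two ends. C7 carries an isopropyl group and is tied by a triple bond to N8, which bears the formal positive charge. O2, the other end, is bound to N8 alone and bears the formal negative charge. In `C/[CH:3]=[CH:5]/C(F)(F)F` the double bond joins C3 and C5, and the two substituents stand trans across it. C3 carries a methyl group and one hydrogen. C5 carries a trifluoromethyl group and one hydrogen.

Both orientations make two new bonds and close a ring of five atoms holding C7, N8, O2, C3 and C5. They differ in which alkene carbon goes to which end of the dipole. Path 2 is `CC(C)[C:7]#[N+:8][O-:2].C/[CH:3]=[CH:5]/C(F)(F)F>>CC(C)[C:7]1=[N:8][O:2][C@H:3](C)[C@H:5]1C(F)(F)F`. In it C7-C5 forms, O2-C3 forms, C7-N8 drops to a double bond and C5-C3 drops to a single bond. In its product, `CC(C)[C:7]1=[N:8][O:2][C@H:3](C)[C@H:5]1C(F)(F)F`, C5 stands next to C7 in the ring and C3 next to O2. Path 1 is `CC(C)[C:7]#[N+:8][O-:2].C/[CH:3]=[CH:5]/C(F)(F)F>>CC(C)[C:7]1=[N:8][O:2][C@@H:5](C(F)(F)F)[C@@H:3]1C`. In it C7-C3 forms, O2-C5 forms, C7-N8 drops to a double bond and C3-C5 drops to a single bond. In its product, `CC(C)[C:7]1=[N:8][O:2][C@@H:5](C(F)(F)F)[C@@H:3]1C`, C3 stands next to C7 in the ring and C5 next to O2.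

From the structures alone one would expect the size of the groups to matter here. The forecaster assumed that the orbital preference of the alkene would be weak and that the groups around the new bonds would decide the matter. It reasoned that the isopropyl group on C7 would make that end of the dipole the large one and that O2 would be the slim end. The trifluoromethyl group was thought to be larger than the methyl group. The forecaster expected that path 2 would place the two large groups side by side at the forming C7-C5 bond, while path 1 would send the slim oxygen to the trifluoromethyl carbon. It also reasoned that the carbon-carbon bond would be the more advanced of the two forming bonds, so that large groups at that end should cost more. The forecaster expected that path 1 would have the lower barrier, and it guessed a figure for the gap.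

The level is ωB97M-V/def2-TZVP//B3LYP-D3(BJ)/def2-SVP in the gas phase and the energies are given in electronic energy, unless something else is named; a barrier is counted from the separated molecules. On the order of the two barriers, the blind forecast that path 1 would have the lower barrier does not hold: the barrier in electronic energy above the separated molecules at ωB97M-V/def2-TZVP//B3LYP-D3(BJ)/def2-SVP in the gas phase on path 1, 14.3 kcal/mol, is higher than that on path 2, 11.4 kcal/mol. The blind forecast of 2.0 kcal/mol for the gap by which path 1 would lie below the other, both barriers taken in electronic energy above the separated molecules at ωB97M-V/def2-TZVP//B3LYP-D3(BJ)/def2-SVP in the gas phase, came out 4.9 kcal/mol too large.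

Now each path can be followed to its transition state. The charges are IAO charges and the bond orders are of Wiberg's kind, in the IAO basis, at B3LYP-D3(BJ)/def2-SVP. The transition state is early in both paths, and at each saddle point the reacting atoms form a ring of five atoms. With C5 facing C7, the optimised structure has C7-C5 at 2.25 Å and O2-C3 at 2.23 Å at the transition state of path 2. Its alkene carbons carry a charge of -0.24 e on C5 and a charge of -0.05 e on C3. The opposite orientation pairs the atoms differently and shows C7-C3 at 2.16 Å and O2-C5 at 2.30 Å at the transition state of path 1. Its alkene carbons carry a charge of -0.12 e on C3 and a charge of -0.18 e on C5.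

The two barriers can now be set against each other. Path 2 is favoured over path 1, of the paths computed, and the barrier in electronic energy above the separated molecules at ωB97M-V/def2-TZVP//B3LYP-D3(BJ)/def2-SVP in the gas phase of path 1 lies 2.9 kcal/mol above that of path 2. At the dipole ends, the two paths are about the same in the charge on C7 and the charge on O2, all at the transition state. The products can be compared as well: the reaction energy in electronic energy between the separate, relaxed molecules of the two sides at ωB97M-V/def2-TZVP//B3LYP-D3(BJ)/def2-SVP in the gas phase on path 1, -48.2 kcal/mol, is higher than that on path 2, -49.9 kcal/mol. The last question is how far the gap hangs on the method. The barrier in electronic energy above the separated molecules at B3LYP-D3(BJ)/def2-SVP in the gas phase on path 1, 9.4 kcal/mol, is higher than that on path 2, 6.1 kcal/mol.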